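Start at the reactant end of the path, with every bond as drawn on the left: `CC(C)(C)[C:2](=[O:9])[N-:5][N+:4]#[C:3]c1ccccc1F>>CC(C)(C)[c:2]1[o:9][c:3](-c2ccccc2F)[n:4][n:5]1`. As drawn, from left to right, this step is a ring closure of an N-acyl nitrile imine to a 1,3,4-oxadiazole. Trust the drawing only as far as it can be checked atom by atom. On the left, C2 carries the tert-butyl group, holds O9 by a double bond and is joined to N5 by a single bond. N5 bears the formal negative charge and N4 the formal positive charge. N4 is triply bonded to C3, and C3 carries the fluorophenyl ring, whose fluorine stands on the carbon next to the point of attachment. O9 and C3 share no bond there; the chain between them runs through C2, N5 and N4.

On the right, C3-O9 closes that chain, so one bond forms and none breaks. The right side holds a five-membered ring. Both formal charges are gone from it. In the same drawing, C2-O9 drops to a single bond and N5-C2 rises to a double bond, while C3-N4 stands triple on the left and double on the right. The tert-butyl group and the fluorophenyl ring stay as drawn.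

Energies and bond orders have to come from the calculation. In what follows, energies are given in electronic energy at B3LYP-D3(BJ)/def2-SVP in the gas phase and a barrier is counted from the minimum at the reactant end of the path, unless something else is named. Likewise, by bond order is meant the Wiberg bond order in the IAO basis, by charge the IAO charge.

Where along the way does the transition state lie? The transition state comes at 32% of the stretch of the path in which the bonds change. Look at C3-O9 there: at 32% of the stretch of the path in which the bonds change, the electronic energy at B3LYP-D3(BJ)/def2-SVP in the gas phase is 6.7 kcal/mol above the minimum at the reactant end of the path, with C3-O9 at 2.29 Å (bond order 0.22). Does the bond order of C3-O9 make this transition state early or late? At the transition state the forming bond stands at 17% of its change in bond order; under 40% counts as early and over 60% as late, so it is early; the per cent of the stretch measures something else, the place on the way.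

How high is that saddle point? The step has a barrier that comes to 6.7 kcal/mol in electronic energy above the minimum at the reactant end of the path at B3LYP-D3(BJ)/def2-SVP in the gas phase. Beside it stands a barrier that comes to 5.1 kcal/mol in electronic energy above the minimum at the reactant end of the path at ωB97M-V/def2-TZVP//B3LYP-D3(BJ)/def2-SVP in the gas phase. The path runs in one stage.

Where does C3-O9 reach half of its change? C3-O9 has made half of its change by 64% of the stretch of the path in which the bonds change. Now look at C3-O9 once more: at 100% of the stretch of the path in which the bonds change, the electronic energy at B3LYP-D3(BJ)/def2-SVP in the gas phase is 18.3 kcal/mol below the minimum at the reactant end of the path, with C3-O9 at 1.45 Å (bond order 1.00). From the point at 100% of that stretch the energy has 11.9 kcal/mol yet to fall to the minimum at the product end of the path. The step has a -30.2 kcal/mol reaction energy in electronic energy between the minima at the two ends of the path at B3LYP-D3(BJ)/def2-SVP in the gas phase. With the geometries unchanged, a better level, ωB97M-V/def2-TZVP, gives this step a reaction energy of -40.2 kcal/mol.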